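Two groups sit directly on the reacting carbons of `FC(F)c1ccc([C:8]#[N+:2][S-:1])cc1.Br[C:9]#[CH:4]>>FC(F)c1ccc(-[c:8]2[n:2][s:1][c:9](Br)[cH:4]2)cc1`: a benzene ring on C8, with a difluoromethyl group at its para position, and a bromine atom on C9. As drawn, from left to right, this step is a 1,3-dipolar cycloaddition of a nitrile sulfide to an alkyne.

In `FC(F)c1ccc([C:8]#[N+:2][S-:1])cc1` three atoms form the reacting unit, the chain C8, N2, S1: C8 is triple-bonded to N2, N2 carries a formal positive charge, and S1, at the end of the chain, carries a formal negative charge. The partner `Br[C:9]#[CH:4]` is bromoacetylene, with C9 and C4 joined by a triple bond; C9 bears the bromine, C4 bears a hydrogen, and neither carbon bears anything else.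

Two bonds form, and each runs between the two molecules. C8-C4 forms between the carbon end of the nitrile sulfide and the hydrogen-bearing carbon of the alkyne. S1-C9 forms between the sulfur end and the bromine-bearing carbon. N2 enters neither new bond, and N2 and S1 stay bonded to each other. No bond breaks as drawn: every atom of both reactants is present in the product. The two triple bonds, C8-N2 and C4-C9, both end up as bonds of the new ring in `FC(F)c1ccc(-[c:8]2[n:2][s:1][c:9](Br)[cH:4]2)cc1`, a five-membered ring of C8, N2, S1, C9 and C4. In it the formal charges on N2 and S1 are gone, C8 bears the benzene ring, C4 keeps its hydrogen, and C9 keeps its bromine beside the ring sulfur.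

On geometries from B3LYP-D3(BJ)/def2-SVP throughout: electronic energies in the gas phase, with barriers from the separated molecules. This step's barrier is 8.6 kcal/mol at B3LYP-D3(BJ)/def2-SVP and 12.0 kcal/mol at ωB97M-V/def2-TZVP: it moves by +3.4 kcal/mol. Of its class 298 steps are computed alike: for them that move has a median of +3.9 kcal/mol, and eight of ten lie between +3.2 kcal/mol and +5.3 kcal/mol: this step lies inside that span. What to allow for on a next step of this class computed alike: 1.4 kcal/mol around the barrier at B3LYP-D3(BJ)/def2-SVP with the class's median added, as in eight of ten or more of these steps. For this step too the sum came within the allowance: 12.5 kcal/mol, 0.5 kcal/mol from its barrier at ωB97M-V/def2-TZVP.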